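The bonds to be made and broken are named by the atom labels of the reaction as drawn, `C=C/[CH:9]=[N+:8](/C)[O-:2].COC[C:7]#[N:3]>>C=C[C@@H:9]1[N:8](C)[O:2][C:7](COC)=[N:3]1`. As drawn, from left to right, this step is a 1,3-dipolar cycloaddition of a nitrone to a nitrile. The left side holds two molecules. One is the nitrone: C9 carries one hydrogen and a vinyl group and is double-bonded to N8, which carries a methyl group and a formal positive charge and is also bonded to O2, an oxygen with a formal negative charge. The other is the nitrile: C7 is triple-bonded to the terminal nitrogen N3 and carries a methoxymethyl group, a methylene joined to the oxygen of a methoxy group. The right side holds one molecule, a five-membered ring with no formal charges. Two new bonds appear on that side: C9-N3 forms, and O2-C7 forms. No atom pair bonded on the left is parted on the right. C9-N8 drops to a single bond, and N3-C7, triple in the nitrile, is a double bond in the product. C9 now bears four different neighbours, namely hydrogen, the vinyl group, N8 and N3, and is drawn as a stereocentre with a defined configuration. The geometries come from B3LYP-D3(BJ)/def2-SVP and stay the same at both levels; reaction energies are differences between the separate, relaxed molecules of the two sides; the energies are electronic, in the gas phase. From B3LYP/def2-SVP to B3LYP-D3(BJ)/def2-SVP this step's reaction energy goes from -14.2 kcal/mol to -20.1 kcal/mol: the reaction energy shifts by -5.9 kcal/mol. In this class, with 67 steps counted, the shift has its median at -5.8 kcal/mol; -6.9 kcal/mol to -4.8 kcal/mol holds eight of ten; this step is among those counted and lies inside that span. On a further step of the class, the estimate of the reaction energy at B3LYP-D3(BJ)/def2-SVP is the value at B3LYP/def2-SVP less 5.8 kcal/mol; the margin is 1.1 kcal/mol, that span's farthest reach from its median; such a margin covers the move from one level to the other and says nothing of the error left at the second. For this step the rule yields -14.2 kcal/mol less 5.8 kcal/mol, that is -20.0 kcal/mol, against -20.1 kcal/mol at B3LYP-D3(BJ)/def2-SVP; 0.1 kcal/mol apart, inside the margin.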